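`[cH:1]1[cH:9][cH:8][n:2][n:6][cH:3]1.CC(=O)N[CH:10]=[CH2:7]>>CC(=O)N[C@H:10]1[C@H:3]2[CH:1]=[CH:9][C@H:8]([N:2]=[N:6]2)[CH2:7]1`

`[cH:1]1[cH:9][cH:8][n:2][n:6][cH:3]1.CN(C)C(=O)[CH:10]=[CH2:7]>>CN(C)C(=O)[C@@H:10]1[C@@H:3]2[CH:1]=[CH:9][C@@H:8]([N:2]=[N:6]2)[CH2:7]1`

The two reactions shown share their class: either one, taken from left to right as drawn, is a Diels-Alder reaction of an azine with an alkene or allene.

Notes to self. Same in both reactions: the left-hand side pairs a six-membered ring carrying two adjacent nitrogens with a substituted alkene, and the right-hand side is a single bicyclic molecule. Two bonds are new on the right: C8-C7 forms and C3-C10 forms, so C7 and C10 become a two-carbon bridge across the ring, between C3 and C8. Nothing is cut outright, but the double bonds are redrawn. C7-C10 drops to a single bond. In the ring, C8-N2, N6-C3, C9-C8 and C1-C3 each drop to a single bond, while N2-N6 and C1-C9 rise to double bonds. The one change between the members is the group on C10. The acetamido member has the acetamido group there, bound through its nitrogen; the dimethylcarbamoyl member has the dimethylcarbamoyl group, bound through its carbonyl carbon. On the left, C10 is the substituted alkene carbon and C7 is the methylene end. On the right, C10 is a bridge carbon with bonds to C3 and C7. So on either side the group sits directly on an atom whose bonds change.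

Lower means more negative or less positive, and a lower member is named only where the two differ by more than 1.0 kcal/mol; structures are not part of the comparison: reactants and products are those optimised at B3LYP-D3(BJ)/def2-SVP for both levels; only the level changes; the reaction energies stay electronic and in the gas phase; either member's reaction energy is a difference between the separate, relaxed molecules of the two sides: right-hand side less left-hand side.

At M06-2X/def2-TZVP the acetamido member shows a reaction energy of -6.9 kcal/mol, the dimethylcarbamoyl member one of -10.9 kcal/mol, so that the dimethylcarbamoyl member lies 4.0 kcal/mol lower.

The acetamido member has a reaction energy of -10.1 kcal/mol at ωB97M-V/def2-TZVP, the dimethylcarbamoyl member one of -13.8 kcal/mol; the dimethylcarbamoyl member's reaction energy is the lower of the two, by 3.7 kcal/mol.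

The difference, the dimethylcarbamoyl member's reaction energy less the acetamido member's, is itself a reaction energy: that of a formal exchange, the dimethylcarbamoyl member's reaction run forwards and the acetamido member's run backwards.

The shifts from M06-2X/def2-TZVP to ωB97M-V/def2-TZVP are -3.2 kcal/mol (the acetamido member) and -2.9 kcal/mol (the dimethylcarbamoyl member): the difference goes from -4.0 kcal/mol to -3.7 kcal/mol, a change of 0.3 kcal/mol.

For 319 counted pairs from 277 reactions of the class, this change of level shifts a reaction energy by 2.9 kcal/mol and the difference within a pair by 0.3 kcal/mol, median sizes; in eight pairs out of ten the difference changes by at most 0.7 kcal/mol; 234 pairs can be ranked at M06-2X/def2-TZVP, and at ωB97M-V/def2-TZVP the ranking is unchanged in 206, reversed in none and lost, as too close, in 28; this pair was itself counted for the class.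

In the case of one more pair from this class, take the difference as it stands at M06-2X/def2-TZVP and use that value at ωB97M-V/def2-TZVP: eight pairs out of ten stay within 0.7 kcal/mol; the ranking is kept in 206 of 234 ranked pairs; for a single reaction energy the median shift is 2.9 kcal/mol: at least twice a difference's 0.3 kcal/mol; the accuracy of either level is not what these counts test.

For this pair the rule is off by 0.3 kcal/mol, a miss within the 0.7 kcal/mol that covers eight pairs in ten; at M06-2X/def2-TZVP as at ωB97M-V/def2-TZVP, the lower reaction energy belongs to the dimethylcarbamoyl member.

How often such an estimate holds was counted on some computed cases of the class; for further cases it may hold less often.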